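`Cl[C:4](=[CH2:9])[CH:1]=[O:3].CC(C)O[CH:2]=[C:7](C)C>>CC(C)O[C@@H:2]1[O:3][CH:1]=[C:4](Cl)[CH2:9][C:7]1(C)C`

`Br[C:4](=[CH2:9])[CH:1]=[O:3].CC(C)O[CH:2]=[C:7](C)C>>CC(C)O[C@@H:2]1[O:3][CH:1]=[C:4](Br)[CH2:9][C:7]1(C)C`

As drawn, from left to right, either reaction is a hetero-Diels-Alder reaction of a heterodiene with an alkene.

One swap separates the two: the chloro member has chlorine on C4, the bromo member has bromine on C4, and every other atom is drawn alike. The heterodiene in each is a halogenated enal, with the chain O3, C1, C4, C9: aldehyde oxygen, aldehyde carbon, halogen-bearing carbon, terminal methylene. The alkene partner is the same enol ether in both members. Its C2 carries one hydrogen and the isopropoxy group, and its C7 carries two methyl groups.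

Bond changes, for both members: C9-C7 forms and O3-C2 forms. Nothing is drawn as cleaved outright. C1-O3 drops to a single bond, C9-C4 drops to a single bond, C7-C2 drops to a single bond, and C4-C1 rises to a double bond.

Worth remembering where the halogen sits: C4 takes no new bond itself, but it is next to C9, which does. C4 also stays inside the heterodiene chain.

Each product is a six-membered dihydropyran ring of O3, C1, C4, C9, C7 and C2. C2 is now an acetal carbon holding the isopropoxy group, C7 keeps both methyl groups, and the halogen stays on C4, at the ring's double bond.

Gaps of 1.0 kcal/mol or less are left uncalled; both media use one set of geometries, optimised in the gas phase; the zero of both barriers is the separated molecules; all barriers here are electronic energies from one level, B3LYP-D3(BJ)/def2-SVP.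

In the gas phase the barrier is 7.0 kcal/mol for the chloro member and 6.4 kcal/mol for the bromo member: the two lie 0.6 kcal/mol apart, too close to call.

In a conductor-like polarizable continuum model of acetonitrile one finds a barrier of 7.0 kcal/mol for the chloro member and of 8.1 kcal/mol for the bromo member, a gap of 1.1 kcal/mol with the chloro member as the lower.

The change from the gas phase to the conductor-like model of acetonitrile moves the chloro member's barrier by 0.0 kcal/mol and the bromo member's by +1.7 kcal/mol; taken as the bromo member's barrier less the chloro member's, the gap is -0.6 kcal/mol in the gas phase and +1.1 kcal/mol in the conductor-like model of acetonitrile, a move of 1.7 kcal/mol.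

Over 114 counted pairs, made of 146 reactions of this class, 1.0 kcal/mol is the median size of a barrier's move and 0.5 kcal/mol that of a gap's; eight of ten gaps move by 1.3 kcal/mol or less; of the 66 pairs whose gap is called in the gas phase, the order in the conductor-like model of acetonitrile is the same in 64, the reverse in none and too close to call in 2; the class's count takes in this pair too.

Should a further pair of this class come up, the gap in the conductor-like model of acetonitrile is estimated as the gap in the gas phase, plus or minus 1.3 kcal/mol in eight cases of ten; a barrier by itself moves by 1.0 kcal/mol in the median, at least twice as far as a gap (0.5 kcal/mol); these numbers are on the change of medium alone, not on how true the continuum model is.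

For this pair the gap's move is 1.7 kcal/mol: beyond the 1.3 kcal/mol that covers eight cases of ten; too close to call in the gas phase, the pair's order is called in the conductor-like model of acetonitrile: the chloro member has the lower barrier.

How often such an estimate holds was counted on some computed cases of the class; for further cases it may hold less often.

Each member's transition state is the exo one; the endo paths are not compared here. On the same geometries the more reliable ωB97M-V/def2-TZVP gives gas-phase barriers of 14.3 kcal/mol for the chloro member and 13.8 kcal/mol for the bromo member.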